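Start with what is drawn. The reactant `[H]/[N:6]=[N:2]\[C:3](C)=[N:8]\C` is an open chain of four reacting atoms: N6, N2, C3 and N8. N6 sits at one end and carries only a hydrogen. It is double-bonded to N2, and N2 is joined to C3. C3 bears a methyl group and is double-bonded to N8, the other end of the chain, which carries a methyl group of its own. The product `C[n:8]1[nH:6][n:2][c:3]1C` holds the same four atoms in a four-membered ring, each with the substituent it had in the chain.

One bond forms, N8-N6, and it joins the two ends of the chain. The other three bonds of the chain stay in place, and no atom or group leaves.

What would one make of this from the structures alone? The forecaster pictured a ring closure of the kind in which a four-atom conjugated chain shuts to a small ring. It reasoned that the chain gives up its conjugation on closing, and that the three neighbouring nitrogens of the ring would push their lone pairs against one another. The forecaster concluded that the product should lie above the chain in energy, so that the transition state would look like the ring and come late. The forecaster argued that closures of this type already cost a great deal, that the lone-pair repulsion should add to the cost, and that help from the in-plane lone pairs of the end nitrogens could take some of it back. The forecaster thought that a single bond is made with no stopping place on the way, so the path should run in one stage.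

Now to the path itself, from the chain end to the ring end. Two conventions are needed. For the energies, unless something else is named, an energy here is an electronic energy at B3LYP-D3(BJ)/def2-SVP in the gas phase, and a barrier is counted from the minimum at the reactant end of the path. For the bonding, the charges are IAO charges and the bond orders are of Wiberg's kind, in the IAO basis.

The thing to watch is the gap between the two end nitrogens. On the way up, 26% into the stretch of the path in which the bonds change, the electronic energy at B3LYP-D3(BJ)/def2-SVP in the gas phase stands at 41.8 kcal/mol above the minimum at the reactant end of the path; N8-N6 is 2.12 Å long (bond order 0.33).

How high is the top? The closure has a 47.9 kcal/mol barrier in electronic energy above the minimum at the reactant end of the path at B3LYP-D3(BJ)/def2-SVP in the gas phase. Beside it stands a 49.4 kcal/mol barrier in electronic energy above the minimum at the reactant end of the path at ωB97M-V/def2-TZVP//B3LYP-D3(BJ)/def2-SVP in the gas phase. On the height, the blind forecast of 44.0 kcal/mol for the barrier in electronic energy above the minimum at the reactant end of the path at B3LYP-D3(BJ)/def2-SVP in the gas phase came out 3.9 kcal/mol too low.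

Where along the bond changes does that top lie? The blind forecast that the transition state would be late does not hold: judged by how far the bond changes have come, the transition state is central.

Next comes the far side, where the question is what the ring bond looks like once it has closed. At the ring end, 99% into the stretch of the path in which the bonds change, the electronic energy at B3LYP-D3(BJ)/def2-SVP in the gas phase stands at 30.8 kcal/mol above the minimum at the reactant end of the path; N8-N6 is 1.58 Å long (bond order 0.95).

As to the shape of the whole route, the blind forecast that the path would run in one stage holds: along the path the bonds change in one stage.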